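Notes to self on one step. The forecaster saw the structures, the bonds that change, the level and the medium, and it saw no number of the calculation. The step as drawn is `COC[CH2:1][OH:7].Fc1cc(F)cc([N:9]=[CH2:4])c1>>COC[CH:1]=[O:7].Fc1cc(F)cc([NH:9][CH3:4])c1`. As drawn, from left to right, this step is an uncatalysed transfer of two hydrogens from an alcohol to an imine. Partner A is `COC[CH2:1][OH:7]`, which bears C1, H1, H7 and O7, and partner B is `[CH2:4]=[N:9]c1cc(F)cc(F)c1`, which bears C4 and N9.

Reading the drawing: C1 carries the hydroxyl oxygen O7, the hydrogen H1 and a chain that runs through one more carbon to a methoxy group. O7 carries H7. C4 is a bare methylene end, double-bonded to N9, and N9 is attached to a phenyl ring with two fluorines, both meta to N9. Two bonds break, H1-C1 and O7-H7. Two bonds form, H1-C4 and H7-N9. C1-O7 rises to a double bond, and C4-N9 drops to a single bond. All four breaking and forming bonds touch H1 or H7, the two atoms that move between the partners. The ring of partner B stays as drawn on both sides, and so does the methoxy end of partner A.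

The forecaster reasoned that with no catalyst or metal present the whole reorganisation of electrons would have to happen in one transition state. The forecaster thought the hydride-like shift of H1 would demand a strongly polarised arrangement. It reasoned that the two fluorines would make C4 more receptive to H1 and would make N9 a poorer acceptor of H7. It judged that the methoxymethyl side chain should slightly disfavour the positive character developing at C1. The forecaster weighed these opposing pushes and guessed one figure for the barrier. For H7 the forecaster pictured a position roughly midway between O7 and N9, and it guessed a length for O7-H7 and for H7-N9. The forecaster assumed that the overall step would be close to thermoneutral, with the new carbonyl balancing the lost imine conjugation. It concluded that the transition state should be central.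

Now the calculation. The path runs in one stage, and the saddle point carries a single imaginary frequency of 1305i cm-1.

Take H7 on the nitrogen side: the computed path has H7-N9 at 1.01 Å at the product end of the path and H7-N9 at 1.19 Å at the transition state. The forecast of 1.25 Å for H7-N9 turned out 0.06 Å too long, which counts as a hit. On the oxygen side the same path has O7-H7 at 0.98 Å at the reactant end of the path and O7-H7 at 1.29 Å at the transition state. The forecast of 1.20 Å for O7-H7 turned out 0.09 Å too short, which counts as a hit. Now H1. On the side of C1 the path has H1-C1 at 1.11 Å at the reactant end of the path and H1-C1 at 1.27 Å at the transition state. On the side of C4 it has H1-C4 at 1.50 Å and H1-C4 at 1.11 Å at the product end of the path.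

How far has each bond come at the saddle point? Charges are IAO charges and bond orders are Wiberg bond orders in the IAO basis, at B3LYP-D3(BJ)/def2-SVP. The two bonds between heavy atoms show a bond order of 1.27 for C1-O7 at the transition state and a bond order of 1.41 for C4-N9. Of the two breaking bonds, the bond order of H1-C1 at the transition state, 0.58, is larger than that of O7-H7, 0.35. Of the two forming bonds, the bond order of H7-N9 at the transition state, 0.54, is larger than that of H1-C4, 0.35. O7-H7 has covered 56% of the way to its product bond order at the transition state, and H7-N9 has covered 55% of the way to its product bond order. H1-C1 has covered 39% of the way to its product bond order, and H1-C4 has covered 37% of the way to its product bond order. At the transition state, O7-H7 and H7-N9 are about equally far along, and at the transition state, H1-C1 and H1-C4 are about equally far along. On average the four forming and breaking bonds stand at 47% of their change in bond order at the transition state. The blind forecast that the transition state would be central holds: the transition state is central.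

What does the motion across the saddle point look like? O7-H7 makes up 38% of the stretching of the four forming and breaking bonds in the imaginary mode, and H7-N9 makes up 28% of the stretching of the four forming and breaking bonds in the imaginary mode. H1-C1 makes up 16% of the stretching of the four forming and breaking bonds in the imaginary mode, and H1-C4 makes up 19% of the stretching of the four forming and breaking bonds in the imaginary mode.

How much charge passes between the partners? Partner A has given up 0.03 e of charge at the transition state, and partner B has taken up 0.03 e of charge at the transition state.

Energies from here on. Unless something else is named, an energy here is an electronic energy at ωB97M-V/def2-TZVP on geometries from B3LYP-D3(BJ)/def2-SVP in the gas phase and a barrier is counted from the complex of the two partners. Counted from the complex, the calculation has a barrier of 26.2 kcal/mol in electronic energy above the complex of the two partners at B3LYP-D3(BJ)/def2-SVP in the gas phase. What does it cost to bring the partners into the saddle-point shape? The 53.5 kcal/mol of electronic energy to distort partner A, the 7.0 kcal/mol of electronic energy to distort partner B and the electronic interaction energy of -43.2 kcal/mol between them add up to the barrier of 17.3 kcal/mol in electronic energy above the separated molecules at B3LYP-D3(BJ)/def2-SVP in the gas phase. One caution: in a basis of this size each partner borrows the other's basis functions once the two are close, which lowers the complex and the transition state by a few kcal/mol against the separated molecules (basis-set superposition). Between the two partners, the electronic distortion energy of partner A at B3LYP-D3(BJ)/def2-SVP in the gas phase, 53.5 kcal/mol, is larger than that of partner B, 7.0 kcal/mol.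

The continuum media come next. The barrier, counted from the separated molecules, rises by 1.1 kcal/mol on the way from the gas phase into a conductor-like polarizable continuum model of acetonitrile, at B3LYP-D3(BJ)/def2-SVP, in electronic energy. The barrier, counted from the separated molecules, moves by 0.5 kcal/mol on the way from the gas phase into the SMD (solvation model based on density) continuum model of acetonitrile, at B3LYP-D3(BJ)/def2-SVP, in electronic energy: the two values count as about the same. The barrier, counted from the separated molecules, moves by 0.7 kcal/mol on the way from the gas phase into a conductor-like polarizable continuum model of toluene, at B3LYP-D3(BJ)/def2-SVP, in electronic energy: the two values count as about the same. The barrier, counted from the separated molecules, moves by 0.3 kcal/mol on the way from the gas phase into the SMD (solvation model based on density) continuum model of toluene, at B3LYP-D3(BJ)/def2-SVP, in electronic energy: the two values count as about the same.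

How do the two ends of the path compare? Across the whole step the calculation has a -12.8 kcal/mol reaction energy in electronic energy between the minima at the two ends of the path at ωB97M-V/def2-TZVP//B3LYP-D3(BJ)/def2-SVP in the gas phase. At this level and between these minima, the step runs further downhill than the forecaster's guess of close to thermoneutral.

And how high is the barrier? The calculation arrives at a barrier of 32.7 kcal/mol in electronic energy above the complex of the two partners at ωB97M-V/def2-TZVP//B3LYP-D3(BJ)/def2-SVP in the gas phase. The blind forecast of 33.0 kcal/mol for the barrier in electronic energy above the complex of the two partners at ωB97M-V/def2-TZVP//B3LYP-D3(BJ)/def2-SVP in the gas phase turned out 0.3 kcal/mol too high, which counts as a hit.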